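The bonds that have to change in `O=[N+]([O-])c1ccc([C@H:4]2[CH2:5][CH:2]=[N:9]2)cc1>>O=[N+]([O-])c1ccc(/[CH:4]=[N:9]/[CH:2]=[CH2:5])cc1` are four: C5-C4 breaks, C5-C2 rises to a double bond, N9-C4 rises to a double bond, and C2-N9 drops to a single bond. The reactant carries a four-membered ring of three carbon atoms and one nitrogen atom, with one carbon-nitrogen double bond inside it. Going round that ring, C4 is joined to C5, C5 to C2, C2 to N9 by the double bond, and N9 back to C4. C4 also bears a hydrogen atom and the aryl ring, whose nitro group stands para to it. C5 is a methylene carbon and C2 bears one hydrogen atom. Cutting C5-C4 opens the ring, and the chain that remains runs C4, N9, C2, C5 in that sequence. Every connection along this chain is already present in the reactant. No hydrogen atom changes its partner: C4 and C2 keep one each, and C5 keeps two. C5 thus ends as the terminal methylene carbon of a carbon-carbon double bond. C4 is a stereocentre in the reactant. In the product it carries a double bond to N9. The product is drawn with the aryl ring and C2 trans across that double bond. Its two double bonds are joined through the single bond C2-N9, and the aryl ring is attached at the end of the chain. No bond of the aryl ring or of the nitro group stands among those that change, and the formal charges of the nitro group are the same on both sides.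

Each number in a solvent rests on single points at the gas-phase geometries, in electronic energy at B3LYP-D3(BJ)/def2-SVP, and is set against the gas phase; the barrier is counted from the minimum at the reactant end of the path; up to 0.5 kcal/mol counts as about the same. For this ring opening the calculation finds a barrier of 26.7 kcal/mol in the gas phase. For acetonitrile, the conductor-like model raises the barrier by 0.5 kcal/mol; SMD raises it by 1.4 kcal/mol: the first counts as about the same as in the gas phase. For toluene, the conductor-like model raises the barrier by 0.2 kcal/mol; SMD raises it by 1.0 kcal/mol: the first counts as about the same as in the gas phase. Acetonitrile and toluene leave the barrier about where the other does, 0.3 kcal/mol apart, both in the conductor-like model. By charge is meant the IAO charge. The labelled atoms are the aryl-bearing carbon C4, the methylene carbon C5, the carbon C2 and the nitrogen N9; at them C5-C4 breaks, C5-C2 and N9-C4 rise to double bonds, and C2-N9 drops to a single bond. Signs aside, the labelled atoms bear about as much charge at the transition state as at the reactant end of the path. In every 100 steps computed alike whose labelled atoms bear about as much charge, signs aside, at the transition state, acetonitrile in the conductor-like model lowers the barrier in 48, raises it in 17 and leaves it about the same in 35: this step belongs to the 35 with about the same barrier; in SMD acetonitrile raises this step's barrier.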